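The exam question: when `C[Si](C)(C)[N:4]=[N+:5]=[N-:6]` adds to `C/[CH:8]=[CH:3]\CC#N`, which bonds can form, how far have they come at each transition state, and how high is the barrier of each path?

Start with the structures as drawn. The azide is a chain of three nitrogens: N4 carries the trimethylsilyl group, N5 stands in the middle, and N6 is the terminal atom, with no group on it. The alkene has its double bond between C3 and C8. C8 carries a methyl group and C3 carries a cyanomethyl group, and each of these two carbons also bears one hydrogen. The two groups stand cis on the double bond, and a methylene group separates the cyano group from C3.

Each alkene carbon takes one end of the azide, so two pairings exist, and each gives a ring of five atoms: N4, N5, N6, C3 and C8. Path 2 is drawn as `C[Si](C)(C)[N:4]=[N+:5]=[N-:6].C/[CH:8]=[CH:3]\CC#N>>C[Si](C)(C)[N:4]1[N:5]=[N:6][C@@H:8](C)[C@H:3]1CC#N`: N4-C3 forms and N6-C8 forms, and the product is `C[C@@H]1N=NN([Si](C)(C)C)[C@@H]1CC#N`, with the silylated nitrogen on the carbon of the cyanomethyl group. Path 1 is drawn as `C[Si](C)(C)[N:4]=[N+:5]=[N-:6].C/[CH:8]=[CH:3]\CC#N>>C[Si](C)(C)[N:4]1[N:5]=[N:6][C@H:3](CC#N)[C@@H:8]1C`: N4-C8 forms and N6-C3 forms, and the product is `C[C@H:8]1[C@@H:3](CC#N)[N:6]=[N:5][N:4]1[Si](C)(C)C`, with the silylated nitrogen on the carbon of the methyl group. On both paths C3-C8 drops to a single bond and N4-N5 drops to a single bond. The two paths share their reactants and differ in regiochemistry alone.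

From these structures one would expect orbital preferences to be small. The forecaster reasoned that the two carbon groups would then decide through their size. In the forecaster's view, the silyl group on N4 would stand beside the compact methyl group on path 1 and beside the larger cyanomethyl group on path 2. The forecaster mistook N6 for the nucleophilic end, which in an azide is the substituted nitrogen, here N4, and so thought that attack of N6 on C3 should add a slight electronic push toward path 1. The forecaster expected that path 1 would have the lower barrier. The level is ωB97M-V/def2-TZVP//B3LYP-D3(BJ)/def2-SVP in the gas phase, the energies are given in electronic energy and a barrier is counted from the separated molecules, unless something else is named. The blind forecast that path 1 would have the lower barrier does not hold: the barrier in electronic energy above the separated molecules at ωB97M-V/def2-TZVP//B3LYP-D3(BJ)/def2-SVP in the gas phase on path 2, 21.6 kcal/mol, and that on path 1, 21.6 kcal/mol, are about the same.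

Now the transition states, each with the reacting atoms in a ring of five atoms. The bond orders are of Wiberg's kind, in the IAO basis, at B3LYP-D3(BJ)/def2-SVP. For the pairing of N4 with C3 and N6 with C8, N4-C3 stands at 38% of its change in bond order at the transition state of path 2, and N6-C8 stands at 42% of its change in bond order. For the other pairing, N4 with C8 and N6 with C3, N4-C8 stands at 39% of its change in bond order at the transition state of path 1, and N6-C3 stands at 41% of its change in bond order. Set next to each other, the two paths are about the same in the mean share of their change in bond order that the two forming bonds have made and the synchronicity, all at the transition state.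

For the same two saddle points the calculation holds a second pair of barriers, and the barrier in electronic energy above the separated molecules at B3LYP-D3(BJ)/def2-SVP in the gas phase on path 2, 14.8 kcal/mol, and that on path 1, 14.9 kcal/mol, are about the same. Each path ends in one of the two products drawn above. On the product side, the reaction energy in electronic energy between the separate, relaxed molecules of the two sides at ωB97M-V/def2-TZVP//B3LYP-D3(BJ)/def2-SVP in the gas phase on path 2, -26.2 kcal/mol, and that on path 1, -26.4 kcal/mol, are about the same.

That leaves the answer to the exam question. For the gap between the two paths, the barrier in electronic energy above the separated molecules at ωB97M-V/def2-TZVP//B3LYP-D3(BJ)/def2-SVP in the gas phase of path 1 and that of path 2 lie 0.0 kcal/mol apart, which counts as about the same. Path 1 and path 2 lie too close to name a winner.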